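`Cn1cc(Cl)[n:5][c:7]1[N:8]=[N+:1]=[N-:6]`

An azide chain sits on C7 of an imidazole ring, and the ring nitrogen N5 stands next to C7: `Cn1cc(Cl)[n:5][c:7]1[N:8]=[N+:1]=[N-:6]>>Cn1cc(Cl)[n:5]2[c:7]1[n:8][n:1][n:6]2`.

As drawn, from left to right, this step is an azide-tetrazole ring closure.

What is the reactant? `Cn1cc(Cl)[n:5][c:7]1[N:8]=[N+:1]=[N-:6]` has a five-membered ring of two nitrogens and three carbons. C7 lies between N5 and the other ring nitrogen, which carries a methyl group. N5 carries no substituent, and its other ring neighbour is the carbon that bears the chlorine. The remaining ring carbon bears a hydrogen and links the chlorine-bearing carbon to the methyl-bearing nitrogen.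

How is the azide chain built? C7 is joined to N8 by a single bond. N8 is double-bonded to N1, and N1 is double-bonded to N6. N1 carries a formal positive charge, and N6, the free end of the chain, carries a formal negative charge.

Which bonds change? The free end of the chain meets the ring nitrogen beside C7: the bond N5-N6 forms. It is the one new bond as drawn, and no bond is lost. C7-N8, single in the reactant, gains double-bond character. N1-N6, drawn double in the chain, becomes a bond within a ring.

What is new in the product? `Cn1cc(Cl)[n:5]2[n:6][n:1][n:8][c:7]12` holds a new five-membered ring of N5, N6, N1, N8 and C7, fused to the imidazole ring along N5-C7. N5 now has three ring bonds, to C7, to N6 and to the chlorine-bearing carbon. The formal charges of the chain are gone.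

On geometries from B3LYP-D3(BJ)/def2-SVP throughout: electronic energies in the gas phase, with barriers from the reactant at its lowest located minimum.

-0.6 kcal/mol: by so much this step's barrier moves from B3LYP/def2-SVP, 28.3 kcal/mol, to B3LYP-D3(BJ)/def2-SVP, 27.7 kcal/mol.

Its class, 355 steps computed alike, has a median of -0.6 kcal/mol for that change, with eight of ten from -1.0 kcal/mol to -0.5 kcal/mol: this step lies inside that span.

Add the class's median to a barrier at B3LYP/def2-SVP: in eight of ten or more of these steps the sum lay within 0.4 kcal/mol of the barrier at B3LYP-D3(BJ)/def2-SVP; on a next step of the class allow for as much.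

Held against this step: the sum, 27.7 kcal/mol, lies 0.0 kcal/mol from the barrier at B3LYP-D3(BJ)/def2-SVP, 27.7 kcal/mol: inside the allowance.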